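Question: for the reaction `C[C:1]#[N+:4][CH2-:6].Clc1cccc([C:7]#[N:3])c1>>C[C:1]1=[N:4][CH2:6][N:3]=[C:7]1c1cccc(Cl)c1`, follow the path from the two partners to the ring and state where the transition state lies, how high the barrier is and what the reaction energy is.

Answer: start from the groups on the reacting atoms. In `C[C:1]#[N+:4][CH2-:6]`, C1 carries a methyl group and is joined by a triple bond to N4, which bears the positive formal charge. The other neighbour of N4 is C6, a methylene end with the negative formal charge. In `Clc1cccc([C:7]#[N:3])c1`, C7 is the carbon of the cyano group and carries the benzene ring, on which a chlorine atom stands meta to the cyano group. N3 is the nitrogen of that cyano group and has no other neighbour.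

Two bonds form, C1-C7 and C6-N3. The new bond C1-C7 joins the carbon bearing the methyl group to the carbon bearing the benzene ring, and the new bond C6-N3 joins the methylene carbon to the cyano nitrogen. C7-N3 and C1-N4 are each drawn triple on the left of the arrow and double on the right. The product `C[C:1]1=[N:4][CH2:6][N:3]=[C:7]1c1cccc(Cl)c1` holds a five-membered ring and no formal charges. Going round that ring, the atoms run C1, N4, C6, N3, C7 and back to C1.

The step drawn here, read from left to right, is a 1,3-dipolar cycloaddition of a nitrile ylide to a nitrile.

Throughout, energies are given in electronic energy at B3LYP-D3(BJ)/def2-SVP in the gas phase, unless something else is named, and a barrier is counted from the complex of the two partners. Likewise, by bond order is meant the Wiberg bond order in the IAO basis, by charge the IAO charge.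

The atoms to watch are C1 and C7 on one side, C6 and N3 on the other. 1% into the stretch of the path in which the bonds change, the electronic energy at B3LYP-D3(BJ)/def2-SVP in the gas phase stands at 6.8 kcal/mol above the complex of the two partners; C1-C7 is 2.65 Å long (bond order 0.07), C6-N3 is 2.82 Å long (0.05).

Where does the transition state lie? The transition state lies at 38% of the stretch of the path in which the bonds change.

How high is the barrier? The climb comes out as an 11.3 kcal/mol barrier in electronic energy above the complex of the two partners at B3LYP-D3(BJ)/def2-SVP in the gas phase. Beside it stands an 11.5 kcal/mol barrier in electronic energy above the complex of the two partners at ωB97M-V/def2-TZVP//B3LYP-D3(BJ)/def2-SVP in the gas phase.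

How far have the two forming bonds changed at that transition state? The two forming bonds have made 23% of their change in bond order at the transition state, on average: by that measure (under 40% early, over 60% late) it is early; where it lies on the way, in per cent of the stretch, is another measure. The path has a single stage.

The same two pairs of atoms, C1 with C7 and C6 with N3, come up again at the middle of the stretch. 50% into the stretch of the path in which the bonds change, the electronic energy at B3LYP-D3(BJ)/def2-SVP in the gas phase stands at 9.5 kcal/mol above the complex of the two partners; C1-C7 is 2.10 Å long (bond order 0.43), C6-N3 is 2.28 Å long (0.35). At 50% of that stretch the path is not yet at its end: the energy there lies 65.6 kcal/mol above the minimum at the product end of the path. For the step as a whole, the calculation gives a -56.1 kcal/mol reaction energy in electronic energy between the minima at the two ends of the path at B3LYP-D3(BJ)/def2-SVP in the gas phase.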